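Exam question: which bonds have to be made and broken in `[CH3:7][OH:6].Cc1ccc(/[CH:3]=[N:1]/C)cc1>>[CH2:7]=[O:6].Cc1ccc([CH2:3][NH:1]C)cc1`, and what stands at the reacting atoms? As drawn, from left to right, this step is an uncatalysed transfer of two hydrogens from an alcohol to an imine. H7-C3 and H6-N1 form, while H7-C7 and O6-H6 break. The alcohol `[CH3:7][OH:6]` has a single carbon, C7, which bears O6 and three hydrogens, H7 among them; H6 is bonded to O6. The imine `C/[N:1]=[CH:3]/c1ccc(C)cc1` has its double bond between C3 and N1. C3 bears one hydrogen and a benzene ring, and that ring carries a methyl group in the para position. N1 bears a methyl group and has no hydrogen. H7 is bonded to carbon on both sides of the arrow, and H6 to oxygen on one side and to nitrogen on the other. The two atoms that give up hydrogen, C7 and O6, are bonded to each other, and so are the two that take it up, C3 and N1. C7-O6 rises to a double bond in formaldehyde, `[CH2:7]=[O:6]`. C3-N1 drops to a single bond in the amine `C[NH:1][CH2:3]c1ccc(C)cc1`, where C3 bears two hydrogens and N1 bears the former H6. A solvent model enters by single points alone, on the geometries optimised in the gas phase; each barrier stands above the separated molecules; every barrier here is an electronic energy at B3LYP-D3(BJ)/def2-SVP. From the gas phase to a conductor-like polarizable continuum model of toluene this step's barrier goes from 21.0 kcal/mol to 21.6 kcal/mol; the shift with the change of medium is +0.6 kcal/mol. Looking at all 167 counted steps of this class, the barrier shifts by a median of +0.8 kcal/mol, in eight of ten steps by +0.4 kcal/mol to +1.1 kcal/mol; this step is one of the counted; it lies within that span. Where a further step of this class comes in, the class's rule gives that step's barrier in the conductor-like model of toluene as the one in the gas phase plus 0.8 kcal/mol; the margin on that is 0.4 kcal/mol (so far does the span reach from its median); such a margin leaves the continuum model's own error aside. This step's barrier by the rule is 21.0 kcal/mol plus 0.8 kcal/mol, which is 21.8 kcal/mol; the calculation in the conductor-like model of toluene gives 21.6 kcal/mol, so that 0.2 kcal/mol lies between the two, inside the margin; with nothing added the gap would be 0.6 kcal/mol. B3LYP-D3(BJ)/def2-SVP puts this step's gas-phase barrier too low: on the same geometries ωB97M-V/def2-TZVP gives 31.2 kcal/mol.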